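The question is which bonds this step makes and changes, and how far its reaction energy is corrected. Drawn as `C/[N:2]=[CH:5]/[CH-:3][N+:6]#[C:8]c1ccc(C#N)cc1>>C[n:2]1[cH:5][cH:3][n:6][c:8]1-c1ccc(C#N)cc1`, the step has a methyl group on N2 and a para-cyanophenyl group on C8, and these two atoms stand at the two ends of a chain. The step drawn here, read from left to right, is a ring closure of a C-imidoyl nitrile ylide to an imidazole. The reactant is an open chain of five atoms, running N2, C5, C3, N6, C8, and it carries two formal charges: a negative one on C3 and a positive one on N6. In that chain N2 is double-bonded to C5 and N6 is triple-bonded to C8. The product is an imidazole, a five-membered ring built from the same five atoms, with no formal charge anywhere. One bond is new on the product side: C8-N2 forms and closes the ring. No link between two atoms is gone in the drawing; what is gone is bond multiplicity. Written with localised bonds, the product shows that C5-N2 drops to a single bond, C3-C5 rises to a double bond and C8-N6 drops to a double bond. C8 is then bonded to both ring nitrogens, N2 and N6, and N2 has three single bonds, one of them the new bond to C8.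

For both reaction energies the reactant side's energy is taken off the product side's: a difference between the reactant and the product, each at its lowest located minimum; throughout this class one molecule becomes another; energies, geometries and harmonic frequencies alike come from B3LYP-D3(BJ)/def2-SVP, gas phase. In electronic energy the reaction energy is -58.7 kcal/mol, with zero-point energy -55.3 kcal/mol: this step's correction comes to +3.4 kcal/mol. The correction is a change in zero-point energy, the energy that every vibration keeps even at absolute zero: as many molecules leave as entered, and what changes is how stiff the vibrations are. Leaving the class aside and counting all 17,607 computed steps in which one molecule becomes another, none larger than 26 non-hydrogen atoms, the median of the corrections is 0.0 kcal/mol and four in five fall between -0.9 kcal/mol and +1.9 kcal/mol; where no class is known, the rule by the count of molecules adds nothing to the electronic reaction energy; keep a margin of 1.9 kcal/mol. Taken by itself, this class has 77 counted steps with a median correction of +3.0 kcal/mol, and +2.7 kcal/mol to +3.3 kcal/mol holds four in five; this step lies over that range. For a further step of the class: add 3.0 kcal/mol to its electronic reaction energy to obtain the one with zero-point energy; margin 0.3 kcal/mol, that range's farthest reach from its median, which covers at least four in five of the counted steps; what the margin covers is the correction's spread, not the error of a reaction energy. This step by the count of molecules: -58.7 kcal/mol unchanged, against -55.3 kcal/mol from the calculation, a gap of 3.4 kcal/mol, outside the count's margin of 1.9 kcal/mol. The class's rule yields -58.7 kcal/mol plus 3.0 kcal/mol, that is -55.7 kcal/mol, and leaves 0.4 kcal/mol to the computed -55.3 kcal/mol: outside the class's margin of 0.3 kcal/mol; the nearer estimate is the class's. This step's electronic reaction energy is better taken from ωB97M-V/def2-TZVP, which on the same geometries gives -67.9 kcal/mol.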